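The groups on and next to the reacting atoms can be read off the reaction as drawn: `O=C1C[C@@]2(C[C@H:9]3[CH:4]=[CH:3][C@@H:8]2[C:6](=O)[O:7]3)C(=O)O1>>O=[C:6]=[O:7].O=C1C[C@@]2(C[CH:9]=[CH:4][CH:3]=[CH:8]2)C(=O)O1`. The step drawn here, read from left to right, is a retro-Diels-Alder loss of carbon dioxide from the bicyclic adduct of a 2-pyrone and an alkene. C8 and C9 are the two bridgeheads of the bicyclic reactant, and each carries one hydrogen. Three bridges of two atoms join them. In the first, C3 and C4 share a double bond, with C3 bonded to C8 and C4 bonded to C9. In the second, an ester group spans the bridgeheads: its carbonyl carbon C6 is bonded to C8, and its ring oxygen O7 is bonded to C9. In the third, a spiro carbon is bonded to C8 and a methylene group to C9. The spiro carbon is also a member of a five-membered ring, in which one ring oxygen links two carbonyl carbons; one of these is bonded to the spiro carbon and the other to a second methylene group. Two molecules stand on the product side. C6 and O7 make up carbon dioxide, and the other product has a six-membered carbocycle made of C3, C4, C8, C9, the spiro carbon and the first methylene group. C8-C6 breaks and C9-O7 breaks in the same step. O7-C6 rises to a double bond. C8-C3 rises to a double bond, C4-C9 rises to a double bond, and C3-C4 drops to a single bond. The geometries are those optimised in the gas phase, and a solvent model enters by single-point energies on them; the level is B3LYP-D3(BJ)/def2-SVP throughout, and the kind of energy is electronic; barriers are heights above the reactant at its lowest located minimum. For this step the calculation gives a barrier of 29.0 kcal/mol in a conductor-like polarizable continuum model of acetonitrile and of 29.3 kcal/mol in the SMD (solvation model based on density) continuum model of acetonitrile: the change of model shifts the barrier by +0.3 kcal/mol. With 400 steps of this class counted, the shift of the barrier has +0.3 kcal/mol as its median and +0.1 kcal/mol to +0.4 kcal/mol as the span of eight in ten; this step is one of the counted; it lies within that span. Should a further step of the class come up, add 0.3 kcal/mol to its barrier in the conductor-like model of acetonitrile to estimate the one in the SMD model of acetonitrile, in most cases within 0.2 kcal/mol (so far does the span reach from its median); the margin tells how well the one model's barrier can stand in for the other's, nothing on either model's accuracy; with 0.2 kcal/mol of margin on 0.3 kcal/mol, eight cases of ten share the sign of the shift, while its size runs from +0.1 kcal/mol to +0.4 kcal/mol. Put to this step, the rule gives 29.0 kcal/mol plus 0.3 kcal/mol, or 29.3 kcal/mol: to the tenth the barrier computed in the SMD model of acetonitrile; without the 0.3 kcal/mol of the rule the gap is 0.3 kcal/mol.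

How often such an estimate holds was counted on some computed cases of the class; for further cases it may hold less often.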